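`Br/[CH:1]=[CH:9]/[CH:5]=[CH2:6].C1CC1[CH:7]=[O:3]>>Br[C@H:1]1[CH:9]=[CH:5][CH2:6][C@@H:7](C2CC2)[O:3]1`

`Br/[CH:1]=[CH:9]/[CH:5]=[CH2:6].CC(C)[CH:7]=[O:3]>>CC(C)[C@@H:7]1[CH2:6][CH:5]=[CH:9][C@H:1](Br)[O:3]1`

Each of the two reactions drawn here, read from left to right, is a hetero-Diels-Alder reaction of a diene with a heterodienophile.

One change separates the two drawings: the group on C7, cyclopropyl in the cyclopropyl member and isopropyl in the isopropyl member. C7 is the carbonyl carbon of the aldehyde, which puts the varied group directly on a reacting atom, one that takes a new carbon-carbon bond. The rest of the drawing is shared. The diene in both is one molecule: a butadiene chain running C1, C9, C5, C6, with bromine on C1 and a methylene end at C6. The partner in each case is an aldehyde, with C7 doubly bonded to O3 and carrying one hydrogen beside the varied group. Two bonds form: C6-C7 and C1-O3. No bond breaks outright. C9-C1 and C6-C5 each drop to a single bond, C5-C9 rises to a double bond, and C7-O3 drops to a single bond. Each product is a ring of six atoms, O3, C1, C9, C5, C6 and C7, with its one ring double bond at C5-C9. Bromine stays on C1 and the varied group on C7, both carbons bonded to the ring oxygen O3. In the cyclopropyl member the three-membered ring stays intact.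

Every barrier below is an electronic energy in the gas phase; both members' barriers are counted from the separated molecules; one set of geometries, from B3LYP-D3(BJ)/def2-SVP, serves both levels; gaps of 1.0 kcal/mol or less are left uncalled.

The cyclopropyl member's barrier stands at 24.3 kcal/mol and the isopropyl member's at 21.4 kcal/mol at B3LYP-D3(BJ)/def2-SVP; the isopropyl member's is the lower by 2.9 kcal/mol.

At B3LYP-D3(BJ)/def2-TZVP the calculation gives 27.1 kcal/mol for the cyclopropyl member and 24.6 kcal/mol for the isopropyl member: the isopropyl member has the lower one, by 2.5 kcal/mol.

Going from B3LYP-D3(BJ)/def2-SVP to B3LYP-D3(BJ)/def2-TZVP, the barrier of the cyclopropyl member moves by +2.8 kcal/mol, that of the isopropyl member by +3.2 kcal/mol; with its sign, as the isopropyl member's barrier less the cyclopropyl member's, the gap reads -2.9 kcal/mol and then -2.5 kcal/mol: a move of 0.4 kcal/mol.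

Across 509 counted pairs of 516 reactions in this class, the sizes of the moves have these medians: 3.8 kcal/mol for a barrier, 0.3 kcal/mol for a gap; for eight of ten gaps the move is 0.9 kcal/mol or less; 357 of the pairs have a gap that is called at B3LYP-D3(BJ)/def2-SVP: at B3LYP-D3(BJ)/def2-TZVP the order is kept in 334 of these, turned round in 1 and too close to call in 22; this pair is one of those counted.

If a further pair of this class is in question, the estimate of the gap at B3LYP-D3(BJ)/def2-TZVP is the gap at B3LYP-D3(BJ)/def2-SVP, to within 0.9 kcal/mol in eight cases of ten; a barrier by itself moves by 3.8 kcal/mol in the median, at least twice as far as a gap (0.3 kcal/mol); what is counted is how the change of level carries through a pair, not the error of either level.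

With 0.4 kcal/mol, the move of this pair's gap lies within the 0.9 kcal/mol that eight of ten keep; the pair's order holds: the isopropyl member has the lower barrier at B3LYP-D3(BJ)/def2-SVP and at B3LYP-D3(BJ)/def2-TZVP.

How often such an estimate holds was counted on some computed cases of the class; for further cases it may hold less often.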